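The groups on this small ring can be read straight off the drawing: `CC(C)O[C@H:4]1[C:7](C)=[CH:2][C:8]1=O>>CC(C)O/[CH:4]=[C:7](/C)[CH:2]=[C:8]=O`. On the left stands a cyclobutenone, a ring of four carbons holding one ketone and one double bond. C4 carries an isopropoxy group through its oxygen, along with one hydrogen, and it is the one stereocentre in the starting ketone. On one side of C4 stands C8, the carbonyl carbon. On the other side stands C7, which carries a methyl group. C2 bears a single hydrogen; it is joined to C7 by the ring double bond and to C8 by a single bond. So the oxygen substituent sits on the ring carbon bonded to the carbonyl carbon, and the methyl group sits on the alkene carbon next door.

Now compare the right-hand side. The ring is gone, and nothing has been added or lost: one molecule turns into one isomer. C8-C4 breaks, and no new bond joins the two freed ends. C7-C4 rises to a double bond, so C4 is left with the oxygen, its hydrogen and C7 around it, and the stereocentre is gone. C2-C7 drops to a single bond. C8-C2 rises to a double bond, and C8 keeps its double bond to oxygen, so C8 becomes the middle carbon of a ketene. The methyl group stays on C7, and the isopropoxy group stays on C4, now the end carbon of the vinyl part of an open chain.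

How high is the price of opening this ring? Energies are electronic, at B3LYP-D3(BJ)/def2-SVP; the barrier is counted from the minimum at the reactant end of the path; each number in a solvent rests on single points at the gas-phase geometries and is set against the gas phase; 0.5 kcal/mol or less counts as about the same. For opening the ring, the calculation gives a barrier of 33.6 kcal/mol in the gas phase. In acetonitrile the conductor-like model raises the barrier by 1.6 kcal/mol and SMD raises it by 2.1 kcal/mol. In toluene the conductor-like model raises the barrier by 0.9 kcal/mol and SMD raises it by 1.6 kcal/mol. In the conductor-like model the barrier comes out 0.7 kcal/mol higher in acetonitrile than in toluene. By charge is meant the IAO charge. As drawn, the labelled atoms are the four ring carbons C4, C7, C2 and C8: at them C8-C4 breaks, C8-C2 and C7-C4 rise to double bonds, and C2-C7 drops to a single bond. The labelled atoms bear 0.11 e more charge, whatever its sign, at the transition state than at the reactant end of the path. Take 100 steps computed alike whose labelled atoms bear over 0.10 e more charge, signs aside, at the transition state: acetonitrile in the conductor-like model lowers the barrier in 71 of them, leaves it about the same in 20 and raises it in 9; this step is among the 9 with the higher barrier; in SMD acetonitrile raises this step's barrier.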